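Notes to self on the ring closure `C[c:2]1[c:4](N)o[cH:6][c:1]1N>>C[C:2]1=[C:1](N)[C@H:6]2O[C@:4]21N`. The forecaster saw the two drawn structures, the bonds that change, the level and the medium. It saw no energy, no length and no bond order from the calculation.

What the drawings say. The reactant `C[c:2]1[c:1](N)[cH:6]o[c:4]1N` is a five-membered ring with one oxygen. C4 and C6 are the two ring carbons next to that oxygen. C4 carries an amino group, C6 a hydrogen, C2 the methyl group and C1 the second amino group. C4-C6 forms across the ring, so a three-membered ring of C4, C6 and the oxygen closes, and it shares the new bond with a four-membered carbon ring in the product `C[C:2]1=[C:1](N)[C@H:6]2O[C@@:4]12N`. C4-C2 drops to a single bond. C1-C2 rises to a double bond. C1-C6 drops to a single bond. Both carbon-oxygen bonds stay.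

The forecast. The forecaster reasoned that the closure would destroy the delocalized stabilization of the five-membered ring. It reasoned that a product built of two small fused rings should lie high above the reactant. The forecaster concluded that the transition state should therefore stand close to the product. With such a saddle point, the forecaster thought that the new bond should already be formed to a good part, and it guessed the length to suit. For the barrier the forecaster expected a value beyond that of ordinary pericyclic closures. The forecaster thought that the amino groups and the methyl group would take only a bit off it.

Now the calculation, geometry to begin with. The saddle point has a single imaginary frequency of 532i cm-1, and along the path the bonds change in one stage. The calculation gives a C4-C6 distance of 1.83 Å at the transition state, against a C4-C6 distance of 1.47 Å at the product end of the path. For what comes next, the charges are IAO charges and the bond orders are of Wiberg's kind, in the IAO basis, at B3LYP-D3(BJ)/def2-SVP. The new bond shows a C4-C6 bond order of 0.49 at the transition state, and C4-C6 has made 48% of its change in bond order. Around the carbon ring the calculation gives a C4-C2 bond order of 0.97, a C1-C2 bond order of 1.57 and a C1-C6 bond order of 1.00. The two closing carbons carry charge of opposite sign: the calculation gives C4 with a charge of 0.28 e at the reactant end of the path and C6 with a charge of -0.10 e. At the saddle point it gives C4 with a charge of 0.41 e at the transition state and C6 with a charge of -0.25 e.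

Then the energies, for which the level is M06-2X/def2-TZVP//B3LYP-D3(BJ)/def2-SVP in the gas phase and the energies are given in electronic energy, unless something else is named; a barrier is counted from the minimum at the reactant end of the path. The calculation gives a reaction energy of 58.1 kcal/mol in electronic energy between the minima at the two ends of the path at M06-2X/def2-TZVP//B3LYP-D3(BJ)/def2-SVP in the gas phase. For the climb it gives a barrier of 76.6 kcal/mol in electronic energy above the minimum at the reactant end of the path at M06-2X/def2-TZVP//B3LYP-D3(BJ)/def2-SVP in the gas phase.

Verdicts, item by item. On the length: the blind forecast of 1.90 Å for C4-C6 at the transition state came out 0.07 Å too long, which counts as a hit. On where the saddle point stands: the blind forecast that the transition state would be late does not hold: the saddle point is central. On the height: the blind forecast of 68.0 kcal/mol for the barrier in electronic energy above the minimum at the reactant end of the path at M06-2X/def2-TZVP//B3LYP-D3(BJ)/def2-SVP in the gas phase came out 8.6 kcal/mol too low.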